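Student: Can you walk me along this reaction, from the two separate molecules to the ring that they make?

Tutor: Gladly. Start with the drawing and with what sits on each reacting atom. One molecule, `c1csc([C:6]#[N+:7][O-:3])c1`, has a thiophene ring on C6, a triple bond from C6 to N7, and O3 on N7, with a formal plus charge on N7 and a formal minus charge on O3. The other, `COC[CH:1]=[S:2]`, has a double bond between C1 and S2; C1 carries one hydrogen and a methylene group, and that methylene group carries a methoxy group. S2 has no other neighbour. The whole change as drawn is `c1csc([C:6]#[N+:7][O-:3])c1.COC[CH:1]=[S:2]>>COC[C@@H:1]1[O:3][N:7]=[C:6](c2cccs2)[S:2]1`. As drawn, from left to right, this step is a 1,3-dipolar cycloaddition of a nitrile oxide to a thiocarbonyl group.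

Now compare the two sides atom by atom. C6-S2 is a new bond, and O3-C1 is a new bond. S2-C1 drops to a single bond. C6-N7 is drawn triple on the left and double on the right. The product, `COC[C@@H:1]1[O:3][N:7]=[C:6](c2cccs2)[S:2]1`, holds a ring of five atoms, and the thiophene ring and the methoxy-bearing methylene group stay as they were, attached to that ring. The right side carries no formal charges.

Two conventions for all that comes: energies are given in electronic energy at B3LYP-D3(BJ)/def2-SVP in the gas phase and a barrier is counted from the complex of the two partners, unless something else is named, and the charges are IAO charges and the bond orders are of Wiberg's kind, in the IAO basis.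

Now the path. Take the atoms that must meet, C6 with S2 and O3 with C1: at 23% of the stretch of the path in which the bonds change, the electronic energy at B3LYP-D3(BJ)/def2-SVP in the gas phase is 6.2 kcal/mol above the complex of the two partners, with C6-S2 at 2.61 Å (bond order 0.14), O3-C1 at 2.43 Å (0.14).

Where does the transition state lie? The transition state comes at 36% of the stretch of the path in which the bonds change. How high does it stand? The climb comes out as a 7.2 kcal/mol barrier at B3LYP-D3(BJ)/def2-SVP in the gas phase, in electronic energy, above the complex of the two partners. Beside it stands an 8.1 kcal/mol barrier at ωB97M-V/def2-TZVP//B3LYP-D3(BJ)/def2-SVP in the gas phase, in electronic energy, above the complex of the two partners. Is this transition state early or late? Early or late is judged here by the bond orders: on average the two forming bonds have come 25% of their way at the transition state (early under 40%, late over 60%), which makes it early; the place on the way, in per cent of the stretch, is a second measure. The path has a single stage.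

Look again at C6-S2 and O3-C1: at 98% of the stretch of the path in which the bonds change, the electronic energy at B3LYP-D3(BJ)/def2-SVP in the gas phase is 27.5 kcal/mol below the complex of the two partners, with C6-S2 at 1.89 Å (bond order 0.96), O3-C1 at 1.47 Å (0.90). The point at 98% of that stretch is not the path's end: its energy stands 8.3 kcal/mol above the minimum at the product end of the path. The calculation gives a -35.8 kcal/mol reaction energy at B3LYP-D3(BJ)/def2-SVP in the gas phase, in electronic energy, between the minima at the two ends of the path. On the same geometries the more reliable ωB97M-V/def2-TZVP gives this step a reaction energy of -45.6 kcal/mol.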